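`CNC(=O)[C@@H]1C[C@H:8]2[CH:5]=[N:7][C@:4]1(C)[N:9]=[N:2]2>>CNC(=O)[C@@H]1C[CH:8]=[CH:5][N:7]=[C:4]1C.[N:2]#[N:9]`

`C[C@@:4]12CC[C@@H:8]([CH:5]=[N:7]1)[N:2]=[N:9]2>>C[C:4]1=[N:7][CH:5]=[CH:8]CC1.[N:2]#[N:9]`

The pair shown is made of two reactions of a single class: each time, from left to right as drawn, a retro-Diels-Alder loss of dinitrogen from the bridged adduct of an azine and an alkene or allene.

The methylcarbamoyl member carries a methylcarbamoyl group on one ring carbon, and the hydrogen member has a hydrogen atom at that position. The left-hand side of each reaction is a single bridged bicyclic molecule, with bridgeheads C4, which bears a methyl group, and C8. Three two-atom bridges join them: N9 and N2, N7 and C5, and a two-carbon chain. The right-hand side of each reaction is two molecules: dinitrogen, made of N2 and N9, and a six-membered ring that holds C4, N7, C5 and C8. In both reactions C4-N9 breaks and N2-C8 breaks, and N9-N2 rises to a triple bond. In the ring, C4-N7 rises to a double bond, C8-C5 rises to a double bond, and C5-N7 drops to a single bond. On the left-hand side, the changed group sits on the chain carbon bonded to C4, next to an atom whose bonds change, with a methylene carbon between it and C8. On the right-hand side, it sits on that same carbon, still bonded to C4.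

Lower means further towards the negative; at 1.0 kcal/mol or less apart, two reaction energies are too close to call; for both members the reaction energy is taken between the separate, relaxed molecules of the two sides, right-hand side less left-hand side; the level B3LYP-D3(BJ)/def2-SVP and electronic energy are common to the four reaction energies; in the solvent model no structure is relaxed again: reactants and products stand as optimised in the gas phase.

The methylcarbamoyl member's reaction energy in the gas phase amounts to -32.0 kcal/mol, the hydrogen member's to -31.6 kcal/mol; neither is named as the lower, since 0.4 kcal/mol is too close to call.

For the reaction energy in a conductor-like polarizable continuum model of acetonitrile the calculation returns -30.4 kcal/mol for the methylcarbamoyl member and -29.0 kcal/mol for the hydrogen member: a difference of 1.4 kcal/mol, and the methylcarbamoyl member lies lower.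

Run the hydrogen member's reaction forwards and the methylcarbamoyl member's backwards, on paper: the energy of that exchange is the hydrogen member's reaction energy less the methylcarbamoyl member's.

As the medium changes, the methylcarbamoyl member's reaction energy shifts by +1.6 kcal/mol, the hydrogen member's by +2.6 kcal/mol; the difference between the two changes by 1.0 kcal/mol, from +0.4 kcal/mol to +1.4 kcal/mol.

From 385 reactions of this class 416 pairs were formed and counted: a reaction energy shifts by 2.4 kcal/mol in the median, a difference by 0.3 kcal/mol (sizes only); eight in ten differences change by 0.7 kcal/mol at most; a lower member can be named in the gas phase in 191 pairs: in the conductor-like model of acetonitrile the same member is lower in 157, the other in none, and the call is too close in 34; the pairs counted for the class include this pair.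

For a pair of the class that was not counted, the difference in the gas phase is kept as the estimate in the conductor-like model of acetonitrile, with 0.7 kcal/mol either way covering eight cases out of ten; in 157 of the 191 ranked pairs the lower member stays the same; one reaction energy alone shifts by 2.4 kcal/mol in the median, at least double the 0.3 kcal/mol of a difference; the accuracy of the continuum model is not what these counts test.

This pair's own difference changes by 1.0 kcal/mol between the two settings, outside the rule's 0.7 kcal/mol; no ranking can be given in the gas phase; in the conductor-like model of acetonitrile the methylcarbamoyl member is the lower.

How often such an estimate holds was counted on some computed cases of the class; for further cases it may hold less often.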